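The forecaster thought first of a hydrogen passed across a small ring. The starting material is `CC(N)NC=O`, labelled `C[CH:2](N)[NH:7][CH:1]=O`. C2 carries a methyl group, a free amino group, the hydrogen H2 and the nitrogen N7. N7 in turn carries the formyl carbon C1. The products are `[H]/[N:7]=[C:2](/C)N` and `[CH2:1]=O`. To get there, C2-H2 breaks, C1-H2 forms and N7-C1 breaks, while C2-N7 rises to a double bond. The four reacting atoms C2, H2, C1 and N7 make up a four-membered ring at the transition state.

The forecaster reasoned that H2 would travel with its electron pair from C2 to C1. It reasoned that the amino group and N7 would both feed electron density into C2 as the hydrogen departs, and that this should make the hydrogen easier to release than from a plain alkyl carbon. The methyl group was expected to help somewhat as well. The forecaster thought the formyl carbon would be a willing receiver, with its oxygen expected to take up the arriving negative charge. Against this, the forecaster argued that a four-membered ring would give poor overlap for the transfer, and that the amide bond would have to break in the same motion. The forecaster concluded that the barrier should lie above those of ordinary pericyclic steps but below that of an unassisted shift in an alkane.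

On geometry, the forecaster held that a hydrogen passed between two carbons in a ring should sit close to the middle. It reasoned that the cleavage of the heavy-atom bond would trail a bit, so that the bond to the donor carbon should be slightly shorter than the bond to the receiving carbon. The forecaster assumed an energy change close to zero for the step and, with the hydrogen near the midpoint, expected a central transition state.

Now to the saddle point itself. The calculation gives lengths of 1.32 Å for C1-H2 and 1.64 Å for C2-H2 and 1.52 Å for N7-C1 at the transition state. For reference, the starting geometry has a C2-H2 distance of 1.11 Å at the reactant end of the path and an N7-C1 distance of 1.36 Å. The calculation finds that C1-H2 at the transition state, 1.32 Å, is shorter than C2-H2, 1.64 Å. The saddle point has a single imaginary frequency of 986i cm-1, and of the stretching of the three forming and breaking bonds in the imaginary mode, C2-H2 makes up 65%. In the same mode, of the stretching of the three forming and breaking bonds in the imaginary mode, C1-H2 makes up 34%, and of the stretching of the three forming and breaking bonds in the imaginary mode, N7-C1 makes up 1%.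

How far has each bond gone? A word on definitions: the charges are IAO charges and the bond orders are of Wiberg's kind, in the IAO basis. By that count, C2-H2 has covered 70% of the way to its product bond order at the transition state, and C1-H2 has covered 61% of the way to its product bond order. For the amide bond, N7-C1 has covered 32% of the way to its product bond order. The calculation finds that along the path C2-H2 changes before N7-C1, and along the path the bonds change in one stage. The charges speak to the picture of the travelling hydrogen. The calculation gives C2 with a charge of 0.12 e at the reactant end of the path and H2 with a charge of 0.10 e. At the saddle point it gives C2 with a charge of 0.31 e at the transition state and H2 with a charge of 0.02 e.

What does the passage cost? For all energies, the level is B3LYP-D3(BJ)/def2-SVP in the gas phase and the energies are given in electronic energy, unless something else is named; a barrier is counted from the minimum at the reactant end of the path. The calculation gives a barrier of 64.3 kcal/mol in electronic energy above the minimum at the reactant end of the path at B3LYP-D3(BJ)/def2-SVP in the gas phase. For the whole step it gives a reaction energy of 24.8 kcal/mol in electronic energy between the minima at the two ends of the path at B3LYP-D3(BJ)/def2-SVP in the gas phase. At this level, the step is more uphill than the forecaster assumed.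

That leaves the verdicts, item by item. On the cost: the blind forecast of 40.0 kcal/mol for the barrier in electronic energy above the minimum at the reactant end of the path at B3LYP-D3(BJ)/def2-SVP in the gas phase came out 24.3 kcal/mol too low. On the new bond to hydrogen: the blind forecast of 1.40 Å for C1-H2 at the transition state came out 0.08 Å too long, which counts as a hit. On the old bond to hydrogen: the forecast of 1.35 Å for C2-H2 came out 0.29 Å too short. On the place of the saddle point along the path: the blind forecast that the transition state would be central holds: the saddle point is central.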